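The question asks how high the barrier of the following step stands, and how far that number differs from one level of theory to another: `[CH:8]#[N+:4][NH-:3].O=[N+]([O-])c1cccc([C:1]#[CH:5])c1>>O=[N+]([O-])c1cccc(-[c:1]2[cH:8][n:4][nH:3][cH:5]2)c1`.

In the left-hand molecule, C8 carries one hydrogen and a triple bond to N4, which bears the formal positive charge. N3, next to it, carries one hydrogen and the formal negative charge. In the alkyne, C5 carries one hydrogen, while C1 carries the benzene ring, whose nitro group stands in the meta position. The new bonds C8-C1 and N3-C5 link these ends, and a ring of five atoms closes: C1, C8, N4, N3 and C5. C8-N4 and C1-C5 are drawn triple on the left and as ring bonds on the right. The step drawn here, read from left to right, is a 1,3-dipolar cycloaddition of a nitrile imine to an alkyne.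

The saddle point, with the reacting atoms in a ring of five, and the minima on both sides were optimised at B3LYP-D3(BJ)/def2-SVP in gas phase. Every other level is a single point on those structures. What does each level do to the barrier, and what value does it reach at each? Here the level is B3LYP-D3(BJ)/def2-SVP in the gas phase, energies are told in electronic energy and a barrier is measured from the separated molecules, save where something else is named.

Begin with the dispersion term of the geometry's own level: at B3LYP-D3(BJ)/def2-SVP, in electronic energy, the D3(BJ) dispersion term lowers the barrier, counted from the separated molecules, by 5.3 kcal/mol. Three single-point levels remain, taken in the order of their names. For the first, with B3LYP-D3(BJ)/def2-SVP as the reference, M06-2X/6-31G(d)//B3LYP-D3(BJ)/def2-SVP moves the barrier, counted from the separated molecules, by no more than 1.0 kcal/mol, in electronic energy in the gas phase: the two values count as about the same. For the second, with B3LYP-D3(BJ)/def2-SVP as the reference, ωB97M-V/def2-TZVP//B3LYP-D3(BJ)/def2-SVP gives a barrier, counted from the separated molecules, that is 2.8 kcal/mol higher, in electronic energy in the gas phase. For the third, with B3LYP-D3(BJ)/def2-SVP as the reference, ωB97X-D/def2-TZVP//B3LYP-D3(BJ)/def2-SVP gives a barrier, counted from the separated molecules, that is 4.8 kcal/mol higher, in electronic energy in the gas phase.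

Now the barriers themselves, in the same order of levels. The reference is a barrier of 6.0 kcal/mol at B3LYP-D3(BJ)/def2-SVP in the gas phase, in electronic energy, above the separated molecules. With the dispersion term taken away, the calculation returns a barrier of 11.3 kcal/mol at B3LYP/def2-SVP//B3LYP-D3(BJ)/def2-SVP in the gas phase, in electronic energy, above the separated molecules. The next single point yields a barrier of 7.0 kcal/mol at M06-2X/6-31G(d)//B3LYP-D3(BJ)/def2-SVP in the gas phase, in electronic energy, above the separated molecules. After it comes a barrier of 8.8 kcal/mol at ωB97M-V/def2-TZVP//B3LYP-D3(BJ)/def2-SVP in the gas phase, in electronic energy, above the separated molecules. The last of the series stands at a barrier of 10.8 kcal/mol at ωB97X-D/def2-TZVP//B3LYP-D3(BJ)/def2-SVP in the gas phase, in electronic energy, above the separated molecules.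

What remains is the energy of the whole step, from the two separate molecules to the ring product, again level by level. The reference level has a reaction energy of -110.6 kcal/mol at B3LYP-D3(BJ)/def2-SVP in the gas phase, in electronic energy, between the separate, relaxed molecules of the two sides. Its form with the dispersion term taken away has a reaction energy of -105.3 kcal/mol at B3LYP/def2-SVP//B3LYP-D3(BJ)/def2-SVP in the gas phase, in electronic energy, between the separate, relaxed molecules of the two sides. The next entry in the series is a reaction energy of -116.6 kcal/mol at M06-2X/6-31G(d)//B3LYP-D3(BJ)/def2-SVP in the gas phase, in electronic energy, between the separate, relaxed molecules of the two sides. After it stands a reaction energy of -111.6 kcal/mol at ωB97M-V/def2-TZVP//B3LYP-D3(BJ)/def2-SVP in the gas phase, in electronic energy, between the separate, relaxed molecules of the two sides. The series closes with a reaction energy of -111.2 kcal/mol at ωB97X-D/def2-TZVP//B3LYP-D3(BJ)/def2-SVP in the gas phase, in electronic energy, between the separate, relaxed molecules of the two sides.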